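For the rearrangement `[H]/N=[C:7](C)\[N+:2](NO)=[C-:6]/[H]>>[H]/N=[C:7](C)\[CH:6]=[N:2]/NO`, how high is the barrier and what is the reaction energy at each of three levels of theory, and by how much do the barriers differ?

One bond forms, C7-C6, and one breaks, C7-N2. C7 carries a methyl group and a doubly bonded nitrogen with its hydrogen, and both stay on it, so the whole carbon group passes from N2 to the neighbouring C6. C6 keeps its hydrogen, and N2 keeps the nitrogen that bears the hydroxyl group. As drawn, the reactant has a formal positive charge on N2 and a formal negative charge on C6. The product carries neither charge, and a double bond joins C6 and N2 on both sides of the arrow.

The saddle point of this shift and the minima on both sides were optimised at B3LYP-D3(BJ)/def2-SVP in gas phase; B3LYP/def2-SVP and M06-2X/def2-TZVP are single points on those structures. What barrier does each level give for the passage of C7? What reaction energy goes with each? How far does each of the other two levels stand from the level of the geometry?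

The level is B3LYP-D3(BJ)/def2-SVP in the gas phase and the energies are given in electronic energy, unless something else is named; a barrier is counted from the minimum at the reactant end of the path. The account opens with the level of the geometry, where the shift carries a barrier in electronic energy above the minimum at the reactant end of the path at B3LYP-D3(BJ)/def2-SVP in the gas phase that comes to 42.7 kcal/mol. Next stands the level with the same basis set and the dispersion term left out, and the step has a barrier in electronic energy above the minimum at the reactant end of the path at B3LYP/def2-SVP//B3LYP-D3(BJ)/def2-SVP in the gas phase that comes to 42.5 kcal/mol. The third level brings another functional and another basis set, and here the step has a barrier in electronic energy above the minimum at the reactant end of the path at M06-2X/def2-TZVP//B3LYP-D3(BJ)/def2-SVP in the gas phase that comes to 41.3 kcal/mol.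

Now the two ends of the path, in the same order of levels. Between the charged reactant and the neutral product, the calculation finds a reaction energy of -45.6 kcal/mol in electronic energy between the minima at the two ends of the path at B3LYP-D3(BJ)/def2-SVP in the gas phase. The second level gives a reaction energy of -46.3 kcal/mol in electronic energy between the minima at the two ends of the path at B3LYP/def2-SVP//B3LYP-D3(BJ)/def2-SVP in the gas phase. The third gives a reaction energy of -42.2 kcal/mol in electronic energy between the minima at the two ends of the path at M06-2X/def2-TZVP//B3LYP-D3(BJ)/def2-SVP in the gas phase.

The shifts of the barrier remain, and the dispersion term comes up for its own account. At B3LYP-D3(BJ)/def2-SVP, in electronic energy, the D3(BJ) dispersion term moves the barrier, counted from the minimum at the reactant end of the path, by 0.2 kcal/mol, which counts as about the same. The third level then stands beside the level of the geometry. Set against B3LYP-D3(BJ)/def2-SVP, M06-2X/def2-TZVP//B3LYP-D3(BJ)/def2-SVP lowers the barrier, counted from the minimum at the reactant end of the path, by 1.4 kcal/mol, both in electronic energy in the gas phase.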